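`O=[S@@:4]1[CH2:6][C:2](c2ccc(Br)cc2)=[CH:7][CH2:1][O:5]1>>O=[S:4]=[O:5].Brc1ccc([C:2](=[CH2:6])[CH:7]=[CH2:1])cc1`

`O=[S@@:4]1[CH2:6][CH:2]=[CH:7][CH2:1][O:5]1>>O=[S:4]=[O:5].[CH2:6]=[CH:2][CH:7]=[CH2:1]`

One class holds both reactions shown: taken from left to right as drawn, either one is a retro-hetero-Diels-Alder loss of sulfur dioxide from a sultine to a diene.

The same ring stands on the left-hand side of both the 4-bromophenyl member and the hydrogen member: S4, which carries a further oxygen, is joined to C6 and to O5, O5 to C1, C1 to C7, C7 to C2 and C2 to C6, six ring atoms in all, with a double bond between C2 and C7. The right-hand side of each holds two molecules: sulfur dioxide, made of S4, O5 and that further oxygen, and a diene with the carbon chain C6, C2, C7, C1. The bonds C6-S4 and C1-O5 are gone from the right-hand side, and the ring is open at both places. C6-C2, C7-C1 and O5-S4 are single on the left-hand side and double on the right-hand side; C2-C7 is double on the left-hand side and single on the right-hand side. One group is changed: C2 bears a 4-bromophenyl group in the 4-bromophenyl member and a hydrogen in the hydrogen member, on both sides of the reaction. C2 is itself an atom whose bonds change, in C6-C2 and C2-C7. It stands next to C6, the carbon of the broken C6-S4, and two bonds from C1, the carbon of the broken C1-O5.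

Either member's reaction energy is a difference between the separate, relaxed molecules of the two sides: right-hand side less left-hand side; what is compared throughout is the reaction energy at B3LYP-D3(BJ)/def2-SVP in the gas phase; the structures of reactants and products were optimised once, at B3LYP-D3(BJ)/def2-SVP, and their harmonic frequencies come from that level too; a difference of 1.0 kcal/mol or less is too close to call; above that, the lower reaction energy is the more negative or less positive one; free energy is meant at 298.15 K, with each molecule as an ideal gas at 1 atm; both reactions split one molecule into two; the entropy gained with the new free motion enters only the free energy, with a minus sign.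

Taken in electronic energy, the reaction energy is 16.2 kcal/mol in the 4-bromophenyl member's case and 14.4 kcal/mol in the hydrogen member's; the hydrogen member's reaction energy is the lower of the two, by 1.8 kcal/mol.

The 4-bromophenyl member's reaction energy in free energy amounts to 0.2 kcal/mol, the hydrogen member's to -1.6 kcal/mol; the two differ by 1.8 kcal/mol, with the hydrogen member the lower.

Run the hydrogen member's reaction forwards and the 4-bromophenyl member's backwards, on paper: the energy of that exchange is the hydrogen member's reaction energy less the 4-bromophenyl member's.

The shifts from electronic energy to free energy are -16.0 kcal/mol (the 4-bromophenyl member) and -16.0 kcal/mol (the hydrogen member): the difference stays at -1.8 kcal/mol, the same to the tenth.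

For 240 pairs from 221 reactions of the class, 0.4 kcal/mol is the median size of a difference's change, 16.3 kcal/mol that of a reaction energy's shift; in eight pairs out of ten the change is 0.7 kcal/mol or less; of 132 pairs with a lower member in electronic energy, that member is still the lower in free energy in 121, the other one in none, and the call is too close in 11; this pair is part of that count.

For a pair of the class that was not counted, no correction is applied: the difference in electronic energy is taken over in free energy, and eight times out of ten that misses by 0.7 kcal/mol or less; of the 132 ranked pairs the ranking survives in 121; single reaction energies are shifted at least twice as much, 16.3 kcal/mol against 0.4 kcal/mol in the median; the counts compare one setting with the other and give no verdict on the harmonic treatment.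

In this pair the difference is the same to the tenth at both settings, within the rule's 0.7 kcal/mol; in electronic energy as in free energy, the lower reaction energy belongs to the hydrogen member.

How often such an estimate holds was counted on some computed cases of the class; for further cases it may hold less often.

The def2-SVP basis is too small for the bonds of oxidised sulfur. The electronic reaction energies are better taken from ωB97M-V/def2-TZVP, which on the same geometries gives +9.9 kcal/mol for the 4-bromophenyl member and +8.8 kcal/mol for the hydrogen member. In free energy that makes -6.1 kcal/mol for the 4-bromophenyl member, which is downhill, not uphill.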